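`CC[C:9](=[O:1])/[CH:4]=[CH:5]\[O:8][SiH3:2]`

Let us stand at the board and begin with what has to happen to silicon: O1-Si2 forms and O8-Si2 breaks. Here is the reaction as drawn, with the labels on the atoms that matter: `CC[C:9](=[O:1])/[CH:4]=[CH:5]\[O:8][SiH3:2]>>CC/[C:9]([O:1][SiH3:2])=[CH:4]/[CH:5]=[O:8]`. As drawn, from left to right, this step is a 1,5-shift of a silyl group between the two oxygens of a silyl enol ether of a 1,3-dicarbonyl compound.

Let us read the drawing slowly, atom by atom. On the left, C9 carries the ethyl group and the carbonyl oxygen O1, and it is joined to C4. C4 is double-bonded to C5, C5 carries O8, and O8 carries the silyl group. On the right, O1 carries the silyl group, C9 is double-bonded to C4, and C5 is double-bonded to O8, which now stands as a carbonyl oxygen at the end of the chain. So we mark four more changes on the board: C9-C4 rises to a double bond, C5-O8 rises to a double bond, O1-C9 drops to a single bond, and C4-C5 drops to a single bond. We count along the chain O1, C9, C4, C5, O8 and find five atoms, with an oxygen at each end. Si2 has to leave one end of that chain for the other, while the ethyl group stays on C9 throughout.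

We now agree on our terms for the board. What follows is electronic energy at B3LYP-D3(BJ)/def2-SVP in the gas phase wherever nothing else is named, with each barrier counted from the minimum at the reactant end of the path. The bond orders are of Wiberg's kind, in the IAO basis and the charges are IAO charges.

How far does Si2 stand from O1 and from O8 at a point on the way? At 26% of the stretch of the path in which the bonds change the electronic energy at B3LYP-D3(BJ)/def2-SVP in the gas phase is 2.5 kcal/mol above the minimum at the reactant end of the path, with O1-Si2 at 2.11 Å (bond order 0.27), O8-Si2 at 1.78 Å (0.63).

How high is the barrier for this shift of Si2? The calculation gives a barrier of 6.3 kcal/mol in electronic energy above the minimum at the reactant end of the path at B3LYP-D3(BJ)/def2-SVP in the gas phase. Beside it stands a barrier of 6.4 kcal/mol in electronic energy above the minimum at the reactant end of the path at ωB97M-V/def2-TZVP//B3LYP-D3(BJ)/def2-SVP in the gas phase.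

Where does the transition state lie? The transition state lies at 55% of the stretch of the path in which the bonds change.

And how far have the two bonds at silicon come by then? The two forming and breaking bonds have made 50% of their change in bond order at the transition state, on average: by that measure (under 40% early, over 60% late) it is central; where it lies on the way, in per cent of the stretch, is another measure. The path has a single stage.

How far does Si2 stand from each oxygen at a point towards the other side of the stretch? At 99% of the stretch of the path in which the bonds change the electronic energy at B3LYP-D3(BJ)/def2-SVP in the gas phase is 1.2 kcal/mol above the minimum at the reactant end of the path, with O1-Si2 at 1.74 Å (bond order 0.68), O8-Si2 at 2.36 Å (0.17). The calculation puts the two ends of the path apart by a 1.1 kcal/mol reaction energy in electronic energy between the minima at the two ends of the path at B3LYP-D3(BJ)/def2-SVP in the gas phase.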